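`Cl[C:1]([CH:5]=[CH2:8])=[CH2:4].COC(=O)[CH:7]=[CH2:9]`

Today we vary one position only, the group on C1 of a diene, and we try four groups there: chloro, fluoro, ethyl and methyl. Each diene meets the same partner, `C=CC(=O)OC`. Take the chloro member as your drawing: `Cl[C:1]([CH:5]=[CH2:8])=[CH2:4].COC(=O)[CH:7]=[CH2:9]>>COC(=O)[C@@H:7]1[CH2:8][CH:5]=[C:1](Cl)[CH2:4][CH2:9]1`.

What do all four share? Follow the labels and you can read it off. Two bonds form, C8-C7 and C4-C9, and at the transition state the reacting atoms make a ring of six atoms. In the same step C5-C1 rises to a double bond, and C8-C5, C1-C4 and C7-C9 each drop to a single bond. Look at the chloro product, `COC(=O)[C@@H:7]1[CH2:8][CH:5]=[C:1](Cl)[CH2:4][CH2:9]1`: you have a six-membered carbon ring with its one double bond between C5 and C1, and the ester group sits on C7.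

Where does the varied group stand relative to all this? It is bonded to C1, an inner carbon of the diene, and C1 has two neighbours in the chain, C4 and C5. C4 takes one of the new bonds, C4-C9. C5 takes neither of them. C8, at the far end of the diene, takes the other new bond, C8-C7, and that bond reaches C7, the carbon with the ester group.

Now sort the members as drawn. In `[CH2:8]=[CH:5][C:1](=[CH2:4])Cl` and `[CH2:8]=[CH:5][C:1](=[CH2:4])F` a halogen atom is bonded to C1. In `[CH2:8]=[CH:5][C:1](=[CH2:4])CC` and `[CH2:8]=[CH:5][C:1](=[CH2:4])C` a carbon atom is bonded to C1.

That leaves you with open questions. How high is the barrier for each member? What else changes from member to member along with it? Before any energy, you need the convention: unless something else is named, an energy here is an electronic energy at ωB97M-V/def2-TZVP on geometries from B3LYP-D3(BJ)/def2-SVP in the gas phase, and a barrier is counted from the separated molecules. The members are compared by their exo transition states, and the endo ones are left out.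

Begin with chloro and fluoro: the barrier in electronic energy above the separated molecules at ωB97M-V/def2-TZVP//B3LYP-D3(BJ)/def2-SVP in the gas phase for the fluoro member, 17.8 kcal/mol, is higher than that for the chloro member, 16.7 kcal/mol. Now ethyl and methyl: the barrier in electronic energy above the separated molecules at ωB97M-V/def2-TZVP//B3LYP-D3(BJ)/def2-SVP in the gas phase for the ethyl member, 17.4 kcal/mol, and that for the methyl member, 17.9 kcal/mol, are about the same. How wide is the whole spread? The four barriers sit inside a range of 1.2 kcal/mol between the lowest and the highest value of the barrier in electronic energy above the separated molecules at ωB97M-V/def2-TZVP//B3LYP-D3(BJ)/def2-SVP in the gas phase in the series.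

Does the reaction energy change from member to member along with the barrier? Line the four members up: in rising order of the reaction energy in electronic energy between the separate, relaxed molecules of the two sides at ωB97M-V/def2-TZVP//B3LYP-D3(BJ)/def2-SVP in the gas phase: the chloro member, -48.2 kcal/mol; the fluoro member, -47.1 kcal/mol, and the ethyl member, -47.0 kcal/mol, and the methyl member, -46.9 kcal/mol, about the same.

Now you step to the transition state itself, and you want to know how far the bonds have come. You need a measure for that too: by bond order is meant the Wiberg bond order in the IAO basis, at B3LYP-D3(BJ)/def2-SVP. Where on the path does the transition state stand? The transition state is early in all four members. How far have the forming bonds come in each member? On average the two forming bonds stand at 35% of their change in bond order at the transition state of the chloro member, and on average the two forming bonds stand at 35% of their change in bond order at the transition state of the fluoro member. For the other two, on average the two forming bonds stand at 35% of their change in bond order at the transition state of the ethyl member, and on average the two forming bonds stand at 35% of their change in bond order at the transition state of the methyl member.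

Which of the two new bonds has come further? At the transition state of the chloro member, C8-C7 is less advanced than C4-C9, and the optimised structure has C8-C7 at 2.48 Å and C4-C9 at 2.09 Å at the transition state of the chloro member. Turn to fluoro. At the transition state of the fluoro member, C8-C7 is less advanced than C4-C9, and C4-C9 at the transition state of the fluoro member, 2.09 Å, is shorter than C8-C7, 2.47 Å. Then ethyl: C4-C9 is further along than C8-C7 at the transition state of the ethyl member, and C8-C7 at the transition state of the ethyl member, 2.45 Å, is longer than C4-C9, 2.11 Å. And methyl? At the transition state of the methyl member, C4-C9 is further along than C8-C7, and C8-C7 at the transition state of the methyl member, 2.47 Å, is longer than C4-C9, 2.10 Å.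

One question remains: how evenly do the two bonds change? You find a synchronicity of 0.75 at the transition state of the chloro member and a synchronicity of 0.75 at the transition state of the fluoro member. Beside these you find a synchronicity of 0.77 at the transition state of the ethyl member and a synchronicity of 0.75 at the transition state of the methyl member.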